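Student: What has to happen in `C[CH:4](C)[C@@:6](C)(N)[C:7](N)=O` for it to fall apart into `C[C:4](C)=[C:6](C)N` and `N[CH:7]=O`, and how high is the hill?

Look at what sits on the reacting atoms. C4 carries two methyl groups and the hydrogen H4. Its neighbour C6 carries a methyl group, an amino group and the carbamoyl carbon C7, which in turn bears an amino group and the carbonyl oxygen. Comparing the two sides as drawn, C4-H4 breaks, C6-C7 breaks, C7-H4 forms, and C6-C4 rises to a double bond. The four reacting atoms C4, H4, C7 and C6 make a ring of four atoms at the transition state.

What would one expect from the structures alone? The forecaster reasoned that a ring of four reacting atoms in a closed-shell molecule should make this fragmentation very costly. It reasoned that the amino group on C6 could stabilise positive charge growing at C6, so that the departing carbamoyl carbon would act as a base toward H4. It thought the barrier should therefore sit at the low side of the range it had in mind. The forecaster assumed that the carbamoyl fragment would have to detach and turn toward H4, so that C4-H4 should be only moderately stretched. It expected the C7-H4 contact to be somewhat longer than that. It argued that total bonding to H4 should be reduced at the saddle point, so that the loss in C4-H4 would be slightly larger than the gain in C7-H4.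

The RGD1 data set reports no path followed from this saddle point at a DFT level; it assigned the saddle point to this reaction with a trained classifier. The saddle point and the energies are the set's: electronic energies at B3LYP-D3/TZVP in the gas phase, each side as the set optimised it, each molecule on its own. Ours, at B3LYP-D3(BJ)/def2-SVP on the set's geometries, are the bond orders (Wiberg, IAO basis) and the IAO charges.

Now the geometry of the four-atom ring. The optimised saddle point has C7-H4 at 1.21 Å and C4-H4 at 1.72 Å and C6-C7 at 1.72 Å at the transition state. For the new bond to hydrogen, the forecast of 1.50 Å for C7-H4 was 0.29 Å too long. The forecast of 1.35 Å for C4-H4 was 0.37 Å too short.

How far has each bond come? In bond-order terms, C7-H4 has made 75% of its change in bond order, and C4-H4 has made 80% of its change in bond order. As to these two bonds on H4: the blind forecast that C4-H4 would be further along than C7-H4 at the transition state does not hold: at the transition state, C4-H4 and C7-H4 are about equally far along. The carbon-carbon bond gives another reading: C6-C7 has made 26% of its change in bond order at the transition state. Its place beside the hydrogen transfer is plain, because the bond order of C6-C7 at the transition state, 0.67, is larger than that of C4-H4, 0.19. Averaging, the three forming and breaking bonds have made 60% of their change in bond order on average at the transition state, and this is a late transition state.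

Only now the energies. The calculation finds a barrier of 90.9 kcal/mol above the reactant. On that height, the blind forecast of 82.0 kcal/mol for the barrier was 8.9 kcal/mol too low. Setting the two sides against each other yields a reaction energy that comes to 23.2 kcal/mol. For the way back, enamine plus formamide face a reverse barrier above the separate products that comes to 67.7 kcal/mol.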